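`CC(=O)OC[C:9]#[N+:6][N-:2][C:8](c1ccccc1)=[O:5]`

The bonds to be made and broken lie among C9, N6, N2, C8 and O5 in `CC(=O)OC[C:9]#[N+:6][N-:2][C:8](c1ccccc1)=[O:5]>>CC(=O)OC[c:9]1[n:6][n:2][c:8](-c2ccccc2)[o:5]1`. The step drawn here, read from left to right, is a ring closure of an N-acyl nitrile imine to a 1,3,4-oxadiazole. On the left stands `CC(=O)OC[C:9]#[N+:6][N-:2][C:8](=[O:5])c1ccccc1`, an open-chain nitrile imine with two formal charges on neighbouring nitrogens, positive on N6 and negative on N2. C9 is the carbon of the triple bond C9-N6, and C8 is a carbonyl carbon, joined to O5 by a double bond and to N2 by a single bond. On the right stands `CC(=O)OC[c:9]1[n:6][n:2][c:8](-c2ccccc2)[o:5]1`, a neutral oxadiazole, its five-membered ring made up of C9, N6, N2, C8 and O5. Exactly one new bond appears between atoms that were unconnected: C9-O5 forms and closes the ring. No atom leaves, no connection between two atoms is cut, and the two sides are isomers. Written with localised bonds, C8-O5 drops to a single bond, and O5 becomes the ring oxygen between C8 and C9. N2-C8 rises to a double bond. C9-N6, triple on the left, is a double bond on the right. The formal charges on N6 and N2 are absent from the product as drawn. At the two ring carbons sit the substituents: C9 carries an acetoxymethyl group and C8 a phenyl group. Both reaction energies are differences between the reactant and the product, each at its lowest located minimum, product side less reactant side; in this class one molecule becomes another; energies, geometries and harmonic frequencies alike come from B3LYP-D3(BJ)/def2-SVP, gas phase; 298.15 K, every species an ideal gas at 1 atm. In electronic energy the reaction energy is -33.6 kcal/mol, in free energy -29.7 kcal/mol: this step's correction comes to +3.9 kcal/mol. The correction splits into +0.9 kcal/mol from zero-point energy and thermal enthalpy and +3.0 kcal/mol from the entropy term. Taking every class together, over 14,077 computed steps in which one molecule becomes another, none larger than 26 non-hydrogen atoms, the median correction is 0.0 kcal/mol, four in five from -1.7 kcal/mol to +2.8 kcal/mol; for a step whose class is not counted, that gives: the electronic reaction energy as it stands, margin 2.8 kcal/mol. In this class by itself 134 steps are counted: a median correction of +3.7 kcal/mol, with four in five from +3.3 kcal/mol to +4.4 kcal/mol; this step's own correction lies inside that range. The reaction energy in free energy of a further step of this class is estimated by its electronic reaction energy plus 3.7 kcal/mol, the margin being 0.7 kcal/mol (how far that range reaches from its median); it is the correction's spread that the margin measures: how accurate the reaction energy is at this level is another matter. On this step the coarser rule adds nothing: -33.6 kcal/mol against -29.7 kcal/mol computed, 3.9 kcal/mol apart, outside the coarser rule's margin of 2.8 kcal/mol. By the class's rule the estimate is -33.6 kcal/mol plus 3.7 kcal/mol, or -29.9 kcal/mol: a gap of 0.2 kcal/mol to the computed -29.7 kcal/mol, inside that rule's margin of 0.7 kcal/mol; on this step the class's rule is the closer of the two. This step's electronic reaction energy is better taken from ωB97M-V/def2-TZVP, which on the same geometries gives -41.9 kcal/mol.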